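`[H]/N=[CH:9]/[CH:2]=O.C[CH:4]=[CH2:3]`

How far, and which way, is the barrier of this step corrected between two kinds of energy, and what margin belongs on a further step of its class? The ring of atoms in which the bonds change is made up of C2, C9, C3 and C4, four atoms at the saddle point of the step `[H]/N=[CH:9]/[CH:2]=O.C[CH:4]=[CH2:3]>>[H]/N=[CH:9]/[CH2:3][C@H:4](C)[CH:2]=O`. Two carbon-carbon bonds form, a carbon-carbon bond breaks and a carbon-carbon double bond becomes a single bond: this step and the other members of its class, steps that start from two molecules, taken from a public data set and computed anew, share this pattern of bonds. For the class it counts which bonds change and which of them share an atom, nothing else in the molecules; no member has more than 10 non-hydrogen atoms. One molecule is a two-carbon chain. Its C2 is an aldehyde carbon, with a hydrogen and a double bond to oxygen; its C9 is an imine carbon, with a hydrogen and a double bond to a nitrogen that bears a hydrogen of its own; a single bond, C2-C9, joins the two groups. The other molecule is propene. Its C3 is the methylene end of the double bond, with two hydrogens, and its C4 bears one hydrogen and the methyl group. The C2-C9 bond breaks, the C4-C2 bond forms, the C3-C9 bond forms, and C4-C3 drops to a single bond. The product is an open chain in which C3 is a methylene link between the imine carbon C9 and C4, and C4 is a stereocentre, drawn with one configuration, that bears the aldehyde group, the methyl group and a hydrogen. Measured from the separated molecules, the two barriers share one level, B3LYP-D3(BJ)/def2-SVP, which also gave geometries and harmonic frequencies; each gas counts as ideal, 1 atm, 298.15 K; in this class two molecules meet at the saddle point. From electronic to Gibbs free energy a barrier adds three changes: zero-point energy, thermal enthalpy, and entropy times minus the temperature. This step's barrier: 58.3 kcal/mol in electronic energy, 71.1 kcal/mol in free energy; the correction is +12.8 kcal/mol. At the saddle point the two partners travel and tumble as one body; the free motion that is lost shows in the entropy term, +12.9 kcal/mol by itself. 186 steps counted for the class: a median correction of +13.8 kcal/mol, four in five between +12.2 kcal/mol and +15.2 kcal/mol; this step's correction lies inside that range. On a further step of the class add 13.8 kcal/mol to the electronic barrier and keep a margin of 1.6 kcal/mol: that held in at least four of five counted steps. 58.3 kcal/mol plus 13.8 kcal/mol makes 72.1 kcal/mol; computed: 71.1 kcal/mol; the gap, 1.0 kcal/mol, lies inside the margin.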